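`COc1cccc(C[C:3]#[CH:5])c1.C[S:1][OH:8]`

Which of C5-H8, C3-S1 and O8-H8 have to be made and which broken in `COc1cccc(C[C:3]#[CH:5])c1.C[S:1][OH:8]>>COc1cccc(C[C:3](=[CH2:5])[S@@:1](C)=[O:8])c1`? The step drawn here, read from left to right, is a syn addition of a sulfenic acid to an alkyne over five centres, giving the vinyl sulfoxide. C5-H8 and C3-S1 form, and O8-H8 breaks. The left side holds two molecules. One is a terminal alkyne, `[CH:5]#[C:3]Cc1cccc(OC)c1`: C5 is its end carbon and carries one hydrogen, C3 is its inner carbon and carries a methylene group, and that methylene group joins a benzene ring with a methoxy group meta to it. The other is the sulfenic acid `C[S:1][OH:8]`, in which S1 bears a methyl group and O8, and O8 bears H8. The right side holds one molecule, the vinyl sulfoxide `[CH2:5]=[C:3](Cc1cccc(OC)c1)[S@@:1](C)=[O:8]`. C5 is now a methylene end bearing the former H8 and its original hydrogen. C3 bears the benzylic methylene group and S1. C5-C3, triple on the left, is drawn double on the right. S1 bears the methyl group, C3 and O8, with the sulfur-oxygen link drawn double, and it is a stereocentre with one configuration drawn.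

By reaction energy is meant the difference between the separate, relaxed molecules of the two sides; the comparison is of electronic energies in the gas phase; both levels are run on one set of geometries, from B3LYP-D3(BJ)/def2-SVP. At B3LYP-D3(BJ)/def2-SVP this step's reaction energy is -29.8 kcal/mol; at ωB97M-V/def2-TZVP it is -32.6 kcal/mol: a shift of -2.8 kcal/mol. Among the 289 steps counted for this class, shifts run from -5.1 kcal/mol to -2.8 kcal/mol in eight cases of ten, with a median of -4.4 kcal/mol; this step, one of those counted, lies at the upper end of that span. For a further step in this class, the reaction energy at ωB97M-V/def2-TZVP is estimated as the one at B3LYP-D3(BJ)/def2-SVP less 4.4 kcal/mol, usually to within 1.6 kcal/mol, as far as that span reaches from the median; that margin is on the change of level alone. Worked on this step, -29.8 kcal/mol less 4.4 kcal/mol makes -34.2 kcal/mol, where ωB97M-V/def2-TZVP gives -32.6 kcal/mol; the difference, 1.6 kcal/mol, is inside the margin.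

How often such an estimate holds was counted on some computed cases of the class; for further cases it may hold less often.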